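Which bonds have to be made in `C/[CH:2]=[C:6](\C)[N:3]=[C:5]=O>>C[C@H:2]1[N:3]2[C:5](=O)[C@@:6]21C`, and how does the barrier of this step stand among its like?

What changes in this step is this: a carbon-carbon bond forms, a carbon-nitrogen bond forms, a carbon-carbon double bond becomes a single bond and a carbon-nitrogen double bond becomes a single bond; the class of this step holds steps that start from one molecule, taken from a public data set and computed anew, that share one pattern of such changes with it. Membership goes by the changing bonds and by which of them share an atom, not by what else the molecule bears; the largest member has 9 non-hydrogen atoms.

The bonds to be made are C6-C5 and C2-N3; no bond breaks outright. The reactant is an open-chain isocyanate on an alkene: N3 stands on C6, and C5 is doubly bonded to N3 and to the oxygen. Across the double bond C6-C2, C6 bears a methyl group and N3, and C2 bears a methyl group and a hydrogen, with the two methyl groups drawn cis. C6-C2 and N3-C5 each drop to a single bond. The product has four ring atoms, C2, C6, N3 and C5, in two three-membered rings that share the bond between C6 and N3: one ring is C2, C6 and N3, the other C5, C6 and N3. C5 is now a carbonyl carbon between N3 and C6, N3 bears three ring bonds and no hydrogen, and C6 bears a methyl group and three ring bonds. C2 and C6 are drawn as stereocentres.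

On geometries from B3LYP-D3(BJ)/def2-SVP throughout: electronic energies in the gas phase, with barriers from the minimum at the reactant end of the path. At B3LYP-D3(BJ)/def2-SVP this step's barrier is 73.0 kcal/mol, at ωB97M-V/def2-TZVP 67.0 kcal/mol: a move by -6.0 kcal/mol. Over 91 steps of the class, computed alike, that change has a median of -2.8 kcal/mol; its middle eight tenths run from -6.6 kcal/mol to +1.3 kcal/mol: this step lies inside that span. The allowance, 4.1 kcal/mol, is larger than the class's median move, -2.8 kcal/mol: on a next step of this class computed alike expect the barrier at ωB97M-V/def2-TZVP within 4.1 kcal/mol of the barrier at B3LYP-D3(BJ)/def2-SVP with the median added, as in eight of ten or more of these steps; on a single step the median may bring the sum nearer or take it further off. This step itself: 73.0 kcal/mol at B3LYP-D3(BJ)/def2-SVP against 67.0 kcal/mol at ωB97M-V/def2-TZVP, 6.0 kcal/mol apart; with the median added 70.2 kcal/mol, 3.2 kcal/mol apart: within the allowance. The 91 steps counted include this step.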